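`N/[N:6]=[CH:8]/[C:5](=O)[CH3:3]`

Four atoms, C3, C5, C8 and N6, make up the ring in which the bonds change at the saddle point of this step, and the reaction as drawn runs `N/[N:6]=[CH:8]/[C:5](=O)[CH3:3]>>N[N:6]([CH:8]=[C:5]=O)[CH3:3]`. The class of this step gathers steps that start from one molecule, drawn from a public data set and recomputed at one level, in each of which, as here, a carbon-nitrogen bond forms, a carbon-carbon bond breaks, a carbon-carbon single bond becomes a double bond and a carbon-nitrogen double bond becomes a single bond. In the steps of one class the same bonds change and the same ones share an atom; the members have at most 10 non-hydrogen atoms.

The starting molecule is a small open chain, a hydrazone with an acetyl group on its carbon end. C5 is the carbonyl carbon, double-bonded to its oxygen, and it carries the methyl carbon C3 with three hydrogens. A single bond joins C5 to C8, a carbon with one hydrogen. C8 is double-bonded to N6, and N6 carries an amino group. The methyl carbon C3 is the atom that changes partners: C3-C5 breaks and C3-N6 forms. C5-C8 rises to a double bond, and C8-N6 drops to a single bond. The product is a ketene: C5 now bears the oxygen and C8, each by a double bond, and C8 bears its hydrogen and N6. N6 now has three single bonds, to the methyl carbon C3, to the amino nitrogen and to C8.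

Both barriers count from the minimum at the reactant end of the path, at B3LYP-D3(BJ)/def2-SVP in the gas phase, with geometries and harmonic frequencies of that level; in this class one molecule passes through the saddle point. At absolute zero the vibrations still hold energy, the zero-point energy; its change up to the saddle point corrects the electronic barrier. With zero-point energy the barrier of this step reads 86.2 kcal/mol, in electronic energy 88.9 kcal/mol: they differ by the correction, -2.7 kcal/mol. Over 281 counted steps of the class: a median correction of -2.1 kcal/mol, -3.2 kcal/mol to -1.4 kcal/mol for four in five; this step's correction lies inside that range. On a further step of the class take 2.1 kcal/mol off the electronic barrier and keep a margin of 1.1 kcal/mol: that held in at least four of five counted steps. Checked on this step itself: 86.8 kcal/mol from the rule, 86.2 kcal/mol from the calculation, a distance of 0.6 kcal/mol, inside the margin.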